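In the reactant `COC(=O)[C:4]1=[C:3](OC(F)(F)F)[C@H:5]2O[C@@H:8]1[CH:9]=[CH:7]2`, C4 carries a methyl ester group and C3 a trifluoromethoxy group, bound through its oxygen, and these two carbons share a double bond. Next to them stand the bridgehead carbons C5 and C8: C5 is bonded to C3, C8 to C4, and each bears one hydrogen. A single oxygen bridges C5 and C8, and the remaining double bond joins C7 to C9, with C7 on C5 and C9 on C8. The step in question is `COC(=O)[C:4]1=[C:3](OC(F)(F)F)[C@H:5]2O[C@@H:8]1[CH:9]=[CH:7]2>>COC(=O)[C:4]#[C:3]OC(F)(F)F.o1[cH:5][cH:7][cH:9][cH:8]1`. As drawn, from left to right, this step is a retro-Diels-Alder loss of an alkyne from a 7-oxanorbornadiene to a furan. Reading the two sides against each other, C5-C3 and C8-C4 break. C4-C3 is drawn as a double bond on the left and a triple bond on the right, and both substituents stay in place on the alkyne. C5, C7, C9, C8 and the bridging oxygen remain as the ring of furan, where C5-C7 and C9-C8 gain double-bond character. Three questions are open. How high is the saddle point between the two sides? How much does that height shift with the level of theory and the medium? Where does the step end, relative to its start?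

The level is ωB97M-V/def2-TZVP//B3LYP-D3(BJ)/def2-SVP in the gas phase and the energies are given in electronic energy, unless something else is named; a barrier is counted from the reactant at its lowest located minimum. Reaching the saddle point costs a barrier of 48.5 kcal/mol in electronic energy above the reactant at its lowest located minimum at ωB97M-V/def2-TZVP//B3LYP-D3(BJ)/def2-SVP in the gas phase. How does that number respond to a change of method, with the structures held fixed? The barrier in electronic energy above the reactant at its lowest located minimum in the gas phase, always with the saddle point and the minima on both sides as optimised at B3LYP-D3(BJ)/def2-SVP, comes to 41.1 kcal/mol at B3LYP-D3(BJ)/def2-SVP, 38.8 kcal/mol at B3LYP-D3(BJ)/def2-TZVP, 44.7 kcal/mol at M06-2X/6-311+G(d,p), 44.3 kcal/mol at M06-2X/def2-TZVP and 48.5 kcal/mol at ωB97M-V/def2-TZVP. Each of these can be read against the level at which the geometries were optimised. Set against B3LYP-D3(BJ)/def2-SVP, B3LYP-D3(BJ)/def2-TZVP//B3LYP-D3(BJ)/def2-SVP lowers the barrier, counted from the reactant at its lowest located minimum, by 2.4 kcal/mol, both in electronic energy in the gas phase. Two further comparisons take the same reference: set against B3LYP-D3(BJ)/def2-SVP, M06-2X/6-311+G(d,p)//B3LYP-D3(BJ)/def2-SVP raises the barrier, counted from the reactant at its lowest located minimum, by 3.5 kcal/mol, both in electronic energy in the gas phase, and set against B3LYP-D3(BJ)/def2-SVP, M06-2X/def2-TZVP//B3LYP-D3(BJ)/def2-SVP raises the barrier, counted from the reactant at its lowest located minimum, by 3.1 kcal/mol, both in electronic energy in the gas phase.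

The medium comes last. What does a continuum around the molecule do to the barrier? Two models of one solvent come first: going from the gas phase to a conductor-like polarizable continuum model of acetonitrile at B3LYP-D3(BJ)/def2-SVP, in electronic energy, lowers the barrier, counted from the reactant at its lowest located minimum, by 2.0 kcal/mol, and going from the gas phase to the SMD (solvation model based on density) continuum model of acetonitrile at B3LYP-D3(BJ)/def2-SVP, in electronic energy, lowers the barrier, counted from the reactant at its lowest located minimum, by 1.9 kcal/mol. Two models of a second solvent come next: going from the gas phase to a conductor-like polarizable continuum model of toluene at B3LYP-D3(BJ)/def2-SVP, in electronic energy, moves the barrier, counted from the reactant at its lowest located minimum, by 1.0 kcal/mol, which counts as about the same, and going from the gas phase to the SMD (solvation model based on density) continuum model of toluene at B3LYP-D3(BJ)/def2-SVP, in electronic energy, moves the barrier, counted from the reactant at its lowest located minimum, by 0.7 kcal/mol, which counts as about the same.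

Where does the step lead? The step shows a reaction energy in electronic energy between the minima at the two ends of the path at B3LYP-D3(BJ)/def2-SVP in the gas phase that comes to 19.6 kcal/mol. The step has a reaction energy in electronic energy between the minima at the two ends of the path at ωB97M-V/def2-TZVP//B3LYP-D3(BJ)/def2-SVP in the gas phase that comes to 23.8 kcal/mol.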